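`C[CH:8]=[N+:1]=[N-:7].CCC[C:3]#[N:4]>>CCC[C:3]1=[N:4][N:7]=[N:1][C@@H:8]1C`

`C[CH:8]=[N+:1]=[N-:7].COC[C:3]#[N:4]>>COC[C:3]1=[N:4][N:7]=[N:1][C@H:8]1C`

The two reactions drawn here belong to one class: read from left to right, each is a 1,3-dipolar cycloaddition of a diazo compound to a cyano group.

One change separates the two structures: the propyl member carries a propyl group on C3, and the methoxymethyl member carries a methoxymethyl group there, a methylene carbon bearing a methoxy oxygen. In both, the group sits directly on a reacting atom: C3 gains a bond. Everything else is shared. The diazo compound is diazoethane: C8, with a methyl group and a hydrogen, is joined to the central nitrogen N1, and N1 to the terminal nitrogen N7. The partner in each case holds the cyano group, C3-N4. Two bonds form, C8-C3 and N7-N4, and nothing breaks as drawn. C8-N1 drops to a single bond, and C3-N4, drawn triple in the reactant, is drawn double in the product. Each product is a five-membered ring of C3, N4, N7, N1 and C8, with the varied group on C3 and the methyl group on C8.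

Which barrier is the lower is said only for gaps over 1.0 kcal/mol; every barrier below is an electronic energy at B3LYP-D3(BJ)/def2-SVP; each structure is the one optimised in the gas phase, with the solvent model added by a single-point calculation; both members' barriers are counted from the separated molecules.

The propyl member comes to a barrier of 17.4 kcal/mol in the gas phase, the methoxymethyl member to one of 11.6 kcal/mol: the two lie 5.8 kcal/mol apart, and the methoxymethyl member has the lower barrier.

In a conductor-like polarizable continuum model of toluene one finds a barrier of 17.1 kcal/mol for the propyl member and of 11.5 kcal/mol for the methoxymethyl member; between the two lies a gap of 5.6 kcal/mol, the methoxymethyl member being the lower.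

Set against the gas phase, the conductor-like model of toluene moves the propyl member's barrier by -0.3 kcal/mol and the methoxymethyl member's by -0.1 kcal/mol; the methoxymethyl member's barrier less the propyl member's makes a gap of -5.8 kcal/mol before the change and of -5.6 kcal/mol after, a move of 0.2 kcal/mol.

With 32 pairs of 31 reactions of this class counted, a gap moves by 0.5 kcal/mol in the median where a barrier moves by 0.5 kcal/mol (sizes alone), and by 1.3 kcal/mol or less in eight pairs of ten; counted over the 23 pairs whose gap is called in the gas phase: the same order in the conductor-like model of toluene in 21, the other order in none, too close to call in 2; this pair is one of those counted.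

Should a further pair of this class come up, what the gap is in the gas phase serves as the estimate in the conductor-like model of toluene, and eight of ten stay within 1.3 kcal/mol of that; a barrier's own median move, 0.5 kcal/mol, does not exceed a gap's 0.5 kcal/mol; none of these numbers says how accurate the continuum model is.

Here the gap moves by 0.2 kcal/mol, which is within the allowance of 1.3 kcal/mol; the methoxymethyl member has the lower barrier in the gas phase and in the conductor-like model of toluene alike: the order holds.

How often such an estimate holds was counted on some computed cases of the class; for further cases it may hold less often.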